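`N#C[C:3]1=[C:1](C#N)[C@H:7]2[CH2:9][CH2:10][C@@H:6]1[CH:8]=[C:4]2c1ccccc1`

A cyano group sits on C1 and another on C3, a phenyl group sits on C4, and one hydrogen sits on C8. The step as drawn is `N#C[C:3]1=[C:1](C#N)[C@H:7]2[CH2:9][CH2:10][C@@H:6]1[CH:8]=[C:4]2c1ccccc1>>N#C[c:3]1[c:1](C#N)[cH:7][c:4](-c2ccccc2)[cH:8][cH:6]1.[CH2:9]=[CH2:10]`. As drawn, from left to right, this step is a retro-Diels-Alder loss of an alkene from a bicyclooctadiene to an arene.

How is the reactant built? C6 and C7 are the two bridgehead carbons, and each bears one hydrogen. Three bridges of two carbons join them: C3 and C1, with their double bond and both cyano groups; C8 and C4, with their double bond and the phenyl group; and C10 and C9, two methylene groups joined by a single bond. C3, C8 and C10 are bonded to C6, while C1, C4 and C9 are bonded to C7. The phenyl-bearing C4 thus stands next to C7, and C8 stands next to C6.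

Which bonds are lost? C7-C9 breaks and C6-C10 breaks. These two bonds tie the methylene bridge to the bridgeheads. No pair of unbonded atoms becomes bonded in this step.

What becomes of the methylene bridge? C10-C9, a single bond in the reactant, rises to a double bond, and the two carbons leave as ethene, `C=C`.

What becomes of the other six carbons? C7-C1, C7-C4, C3-C6 and C6-C8 are single bonds in the reactant, and each gains double-bond character. C1-C3 and C8-C4 are the drawn double bonds of the reactant. What is new in `N#Cc1ccc(-c2ccccc2)cc1C#N` is the benzene ring, which carries both cyano groups and the phenyl group.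

Both barriers are electronic energies in the gas phase, counted from the reactant at its lowest located minimum, on geometries from B3LYP-D3(BJ)/def2-SVP. The barrier of this step: 30.8 kcal/mol at B3LYP-D3(BJ)/def2-SVP; 36.6 kcal/mol at ωB97M-V/def2-TZVP; the move, +5.8 kcal/mol. Among the 78 steps of its class computed alike the median move is +6.8 kcal/mol; between +6.0 kcal/mol and +8.0 kcal/mol lie eight of ten: this step lies under the lower end of that span. For a next step of this class computed alike: add the class's median to the barrier at B3LYP-D3(BJ)/def2-SVP and allow for 1.2 kcal/mol: so near the sum came to the barrier at ωB97M-V/def2-TZVP in eight of ten or more of these steps. For this step too the sum came within the allowance: 37.6 kcal/mol, 1.0 kcal/mol from its barrier at ωB97M-V/def2-TZVP.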